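`CC(C)/[CH:6]=[S+:4]/[O-:1].C[C:3](c1ccco1)=[CH2:9]>>CC(C)[C@@H:6]1[S:4][O:1][C@@:3](C)(c2ccco2)[CH2:9]1`

`CC(C)/[CH:6]=[S+:4]/[O-:1].C[C:3](C1CC1)=[CH2:9]>>CC(C)[C@H:6]1[S:4][O:1][C@:3](C)(C2CC2)[CH2:9]1`

Taken from left to right as drawn, the one reaction is a 1,3-dipolar cycloaddition of a sulfine (a thiocarbonyl oxide) to an alkene and so is the other.

Both the 2-furyl member and the cyclopropyl member start from the same sulfine on the left-hand side: C6 carries an isopropyl group and one hydrogen and is double-bonded to S4, and S4 carries O1, with a formal positive charge on S4 and a formal negative charge on O1. Beside it on the left-hand side of each reaction stands a separate alkene: the methylene end C9 is double-bonded to C3, and C3 carries a methyl group and the group that varies. On the right-hand side of each reaction stands one molecule, an uncharged five-membered ring running C6, S4, O1, C3, C9 and back to C6. Two bonds are new there, C6-C9 and O1-C3. C6-S4 drops to a single bond, C9-C3 drops to a single bond, and the formal charges on S4 and O1 are gone. The one group that is changed is the substituent on C3: a 2-furyl group in the 2-furyl member, a cyclopropyl group in the cyclopropyl member. In each alkene it sits directly on C3, a carbon of the double bond. In each product it sits on that same atom, now a ring carbon bonded to O1 and C9.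

The reaction energies compared are electronic ones, from the single level B3LYP-D3(BJ)/def2-SVP; reactants and products keep their gas-phase structures, and the solvent model is applied to these in a single-point calculation; two reaction energies within 1.0 kcal/mol of each other are too close to call; otherwise the more negative one is named as the lower; either member's reaction energy is a difference between the separate, relaxed molecules of the two sides: right-hand side less left-hand side.

In the gas phase the reaction energy of the 2-furyl member is -42.1 kcal/mol and that of the cyclopropyl member -47.2 kcal/mol: a difference of 5.1 kcal/mol, and the cyclopropyl member lies lower.

The 2-furyl member has a reaction energy of -38.6 kcal/mol in a conductor-like polarizable continuum model of acetonitrile, the cyclopropyl member one of -43.9 kcal/mol: the cyclopropyl member is lower in reaction energy by 5.3 kcal/mol.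

Subtracting the 2-furyl member's reaction energy from the cyclopropyl member's gives the energy of a formal exchange: the cyclopropyl member's reaction forwards, the 2-furyl member's backwards.

The 2-furyl member's reaction energy shifts by +3.5 kcal/mol between the gas phase and the conductor-like model of acetonitrile; the cyclopropyl member's shifts by +3.3 kcal/mol; with its sign, the difference is -5.1 kcal/mol before and -5.3 kcal/mol after the change, 0.2 kcal/mol apart.

The count for this class covers 480 pairs built from 376 reactions: signs aside, the median is 3.4 kcal/mol for a reaction energy's shift and 0.6 kcal/mol for a difference's change, and 1.1 kcal/mol bounds the change in eight pairs out of ten; ranking is possible in the gas phase for 374 pairs: in the conductor-like model of acetonitrile the ranking comes out the same in 338, opposite in none, too close to call in 36; this pair was itself counted.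

If the pair is a new one of this class, the difference in the gas phase is kept as the estimate in the conductor-like model of acetonitrile, with 1.1 kcal/mol either way covering eight cases out of ten; the ranking is kept in 338 of 374 ranked pairs; the 0.6 kcal/mol of a difference compares with 3.4 kcal/mol for a reaction energy on its own: at least double; what is measured is the change of medium, not the error of the continuum model.

For this pair the rule is off by 0.2 kcal/mol, a miss within the 1.1 kcal/mol that covers eight pairs in ten; the cyclopropyl member stays the lower member, in the gas phase and in the conductor-like model of acetonitrile.

How often such an estimate holds was counted on some computed cases of the class; for further cases it may hold less often.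

A basis as small as def2-SVP describes oxidised sulfur poorly. On the same geometries the more reliable ωB97M-V/def2-TZVP gives gas-phase reaction energies of -35.2 kcal/mol for the 2-furyl member and -38.6 kcal/mol for the cyclopropyl member.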